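As drawn, `C[O:2][C:9]1(C)C[O:7][CH2:3]1` is an oxetane, a four-membered ring, whose carbon C9 carries a methoxy group through O2 and, as its other substituent, a methyl group. Its neighbour in the ring is the methylene carbon C3, which is joined to the ring oxygen O7. In the step `C[O:2][C:9]1(C)C[O:7][CH2:3]1>>C[O:2][CH2:3][C:9]1(C)C[O:7]1` the methoxy oxygen moves over to the methylene carbon and the ring contracts to an epoxide. C9-O2 breaks and C3-O2 forms, while C3-O7 breaks and C9-O7 forms. The second compound, `C[O:2][C:9]1(O)C[O:7][CH2:3]1`, has a hydroxy group in place of the methyl group and is otherwise the same. The changed group sits directly on C9, an atom that gives up one oxygen and takes on another.

The forecaster reasoned that C9 would carry positive charge while the methoxy oxygen departs. It reasoned that a lone pair on a directly attached hydroxy oxygen should support such a carbon better than a methyl group could. The forecaster thought that the hydroxy hydrogen could also assist the departing O2. The pull of the hydroxy group through the bond framework was expected to count for less. The forecaster therefore expected the hydroxy member to have the clearly lower barrier.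

A word on conventions: energies are given in electronic energy at ωB97M-V/def2-TZVP//B3LYP-D3(BJ)/def2-SVP in the gas phase, unless something else is named, and a barrier is counted from the minimum at the reactant end of the path. On the ranking, the blind forecast that the hydroxy member would have the lower barrier does not hold: the barrier in electronic energy above the minimum at the reactant end of the path at ωB97M-V/def2-TZVP//B3LYP-D3(BJ)/def2-SVP in the gas phase for the methyl member, 80.1 kcal/mol, is lower than that for the hydroxy member, 82.3 kcal/mol. As for the size of the difference, the blind forecast of 6.0 kcal/mol for the gap by which the hydroxy member would lie below the other, both barriers taken in electronic energy above the minimum at the reactant end of the path at ωB97M-V/def2-TZVP//B3LYP-D3(BJ)/def2-SVP in the gas phase, came out 8.2 kcal/mol too large. Going from one compound to the other, the barrier in electronic energy above the minimum at the reactant end of the path at ωB97M-V/def2-TZVP//B3LYP-D3(BJ)/def2-SVP in the gas phase of the hydroxy member lies 2.2 kcal/mol above that of the methyl member. At the ends of the path, the reaction energy in electronic energy between the minima at the two ends of the path at ωB97M-V/def2-TZVP//B3LYP-D3(BJ)/def2-SVP in the gas phase for the methyl member, -0.3 kcal/mol, and that for the hydroxy member, 0.7 kcal/mol, are about the same.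

Now to the two saddle points, where the reacting atoms form a ring of four atoms; by bond order is meant the Wiberg bond order in the IAO basis, at B3LYP-D3(BJ)/def2-SVP. The bond to ask about at the substituted carbon is the one to the methoxy oxygen: the share of its change in bond order that C9-O2 has made at the transition state of the hydroxy member, 65%, is larger than that at the transition state of the methyl member, 46%, and C9-O2 at the transition state of the methyl member, 1.73 Å, is shorter than that bond at the transition state of the hydroxy member, 1.95 Å. For the new epoxide bond at the same carbon, the share of its change in bond order that C9-O7 has made at the transition state of the methyl member, 21%, and that at the transition state of the hydroxy member, 20%, are about the same. At the methylene carbon the ring oxygen departs: the share of its change in bond order that C3-O7 has made at the transition state of the methyl member, 72%, is larger than that at the transition state of the hydroxy member, 57%, and C3-O7 at the transition state of the hydroxy member, 1.99 Å, is shorter than that bond at the transition state of the methyl member, 2.28 Å. Within each compound, at the transition state of the methyl member, C3-O2 is less advanced than C3-O7, and at the transition state of the hydroxy member, C3-O2 is less advanced than C9-O2. For the arriving methoxy oxygen, the share of its change in bond order that C3-O2 has made at the transition state of the hydroxy member, 36%, is smaller than that at the transition state of the methyl member, 45%. In overall position, the transition state is central in both members.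

And which distance at the transition state goes with the barrier?

In this pair the lower barrier in electronic energy above the minimum at the reactant end of the path at ωB97M-V/def2-TZVP//B3LYP-D3(BJ)/def2-SVP in the gas phase goes with the shorter C3-O2 distance at the transition state.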